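`C[N+:2]([B-:8](F)(F)[CH2:6][CH:7]=[CH2:5])=[C:4](C)C>>C[N:2]([B:8](F)F)[C:4](C)(C)[CH2:5][CH:7]=[CH2:6]`

`C[C:4](C)=[N+:2](C(F)F)[B-:8](F)(F)[CH2:6][CH:7]=[CH2:5]>>C[C:4](C)([CH2:5][CH:7]=[CH2:6])[N:2](C(F)F)[B:8](F)F`

Each of the two reactions drawn here, read from left to right, is a transfer of the allyl group from boron to the imine carbon within the adduct of an allylborane with an imine, over a ring of six, giving an aminoborane.

The single change between the two structures is the group on N2: the methyl member carries a methyl group there, the difluoromethyl member a difluoromethyl group. Everything else is drawn alike. In both members, N2 is doubly bonded to C4, which bears two methyl groups, and singly bonded to B8, which bears two fluorines and an allyl group. N2 has the formal plus charge and B8 the formal minus. The allyl chain runs from C6, the methylene end on boron, through C7 to C5, the free methylene end. In both reactions C5-C4 forms and C6-B8 breaks. In the same step C5-C7 drops to a single bond, C7-C6 rises to a double bond and N2-C4 drops to a single bond. The changed group stands on N2, next to C4, where a bond forms, and next to B8, where one breaks. N2 itself keeps its three neighbours. Each product is a neutral aminoborane: N2 holds B8 with its two fluorines, C4 with its two methyl groups and the allyl chain now joined through C5, and the group that names the member.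

The zero of both barriers is the reactant at its lowest located minimum; gaps of 1.0 kcal/mol or less are left uncalled; each structure is the one optimised at B3LYP-D3(BJ)/def2-SVP, whatever the level of its energy; every barrier below is an electronic energy in the gas phase.

At B3LYP/def2-SVP, the methyl member has a barrier of 21.3 kcal/mol and the difluoromethyl member one of 17.0 kcal/mol: the two lie 4.3 kcal/mol apart, and the difluoromethyl member has the lower barrier.

The methyl member comes to a barrier of 18.4 kcal/mol at B3LYP-D3(BJ)/def2-SVP, the difluoromethyl member to one of 13.5 kcal/mol: the two lie 4.9 kcal/mol apart, and the difluoromethyl member has the lower barrier.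

The methyl member's barrier moves by -2.9 kcal/mol from B3LYP/def2-SVP to B3LYP-D3(BJ)/def2-SVP, the difluoromethyl member's by -3.5 kcal/mol; with its sign, as the difluoromethyl member's barrier less the methyl member's, the gap reads -4.3 kcal/mol and then -4.9 kcal/mol: a move of 0.6 kcal/mol.

Across 101 counted pairs of 97 reactions in this class, a single barrier moves by a median of 1.5 kcal/mol, the gap of a pair by a median of 0.3 kcal/mol, signs left aside; eight of ten gaps stay within 1.1 kcal/mol; where the gap is called at B3LYP/def2-SVP, in 73 pairs, the order holds at B3LYP-D3(BJ)/def2-SVP in 64, turns in none and is too close to call in 9; this pair is among those counted.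

With a further pair of the class in view, the gap at B3LYP/def2-SVP stands for the gap at B3LYP-D3(BJ)/def2-SVP, give or take 1.1 kcal/mol in eight cases of ten; a barrier by itself moves by 1.5 kcal/mol in the median, at least twice as far as a gap (0.3 kcal/mol); these numbers are on the change of level alone, not on how true either level is.

The gap of this pair moves by 0.6 kcal/mol, which lies within the 1.1 kcal/mol that covers eight cases of ten; the pair's order holds: the difluoromethyl member has the lower barrier at B3LYP/def2-SVP and at B3LYP-D3(BJ)/def2-SVP.

How often such an estimate holds was counted on some computed cases of the class; for further cases it may hold less often.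

Each member's transition state is a boat; the chair paths are not compared here.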